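The bonds to be made and broken can be read from the labels of `C[C:8]#[N+:7][O-:6].COC(=O)[C:2](SC)=[CH2:9]>>COC(=O)[C@:2]1(SC)[C:8](C)=[N:7][O:6][CH2:9]1`. In the partner `C[C:8]#[N+:7][O-:6]`, C8 carries a methyl group and is triple-bonded to N7, which bears a formal positive charge, while N7 is singly bonded to O6, which bears a formal negative charge. This three-atom chain makes the partner a nitrile oxide, with carbon at one terminus and oxygen at the other. In the partner `COC(=O)[C:2](SC)=[CH2:9]`, C2 carries a methylthio group and a methyl ester group and is double-bonded to C9, a methylene end. The alkene offers two carbons, the chain offers two termini, and the labels say which pairs meet: C8 bonds to C2, and O6 bonds to C9. Two bonds therefore form, C8-C2 and O6-C9, in the same step. No bond breaks as drawn. C2-C9 drops to a single bond, and C8-N7 drops to a double bond. The drawn product is `COC(=O)[C@:2]1(SC)[C:8](C)=[N:7][O:6][CH2:9]1`. Its ring runs from C2 through C8, N7, O6 and C9 back to C2, so it has five members. C8 keeps its methyl group and is double-bonded to N7 within the ring. C9 is now a ring methylene between C2 and O6. C2 bears four groups other than hydrogen: C8, C9, the methylthio group and the ester group. The formal charges on N7 and O6 no longer appear in the drawing. At the transition state the reacting atoms form a ring of five atoms, and the ester carbonyl group is s-trans to the reacting C2-C9 double bond.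

No structure was relaxed in a solvent: each number there rests on single points at the gas-phase geometries and is set against the gas phase; energies are electronic, at B3LYP-D3(BJ)/def2-SVP, the barrier counted from the complex of the two partners; 0.5 kcal/mol or less counts as about the same. The calculation gives a barrier of 15.3 kcal/mol in the gas phase. In acetonitrile the conductor-like model raises the barrier by 0.2 kcal/mol and SMD raises it by 0.2 kcal/mol: both count as about the same as in the gas phase. In toluene the conductor-like model raises the barrier by 0.1 kcal/mol and SMD raises it by 0.5 kcal/mol: both count as about the same as in the gas phase. In the conductor-like model the barrier comes out about the same in acetonitrile and in toluene: 0.1 kcal/mol apart. The charges are IAO charges. The labelled atoms are C8, N7 and O6 of the nitrile oxide and C2 and C9 of the alkene, and at them C8-C2 and O6-C9 form, C8-N7 drops to a double bond and C2-C9 drops to a single bond. Signs aside, the labelled atoms bear 0.12 e less charge at the transition state than at the reactant end of the path. Of every 100 steps computed alike whose labelled atoms bear over 0.10 e less charge, signs aside, at the transition state, acetonitrile in the conductor-like model lowers the barrier in 31, leaves it about the same in 38 and raises it in 31: this step is one of the 38 with about the same barrier; in SMD acetonitrile leaves this step's barrier about the same.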